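Which bonds have to be made and broken in `[N-:9]=[N+:4]=[O:7].CC(=O)OC[C:8]1=[CH:6]CCCC1>>CC(=O)OC[C@@:8]12CCCC[C@@H:6]1[N:9]=[N:4][O:7]2`, and what barrier does the calculation give for the step?

Two bonds have to be made, O7-C8 and N9-C6, and no bond is drawn as lost outright. As drawn, from left to right, this step is a 1,3-dipolar cycloaddition of nitrous oxide to an alkene. Take the two molecules in turn. Nitrous oxide is a chain of three atoms, N9, N4 and O7, joined by double bonds; N9 at one end bears the formal negative charge, N4 in the middle bears the formal positive charge, and O7 stands at the other end. The alkene is a cyclohexene, a carbon ring of six atoms with C8 and C6 at the ends of its double bond. C8 carries a methylene group whose oxygen belongs to an acetate ester, and C6 carries one hydrogen. C8-C6 drops to a single bond, and O7-N4 drops to a single bond. What is new in the product is a ring of O7, N4, N9, C6 and C8, fused to the carbon ring, with the formal charges gone: C8 now bears O7 beside the methylene group, and C6 bears N9 beside its hydrogen.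

On geometries from B3LYP-D3(BJ)/def2-SVP throughout: electronic energies in the gas phase, with barriers from the separated molecules. Between B3LYP/def2-SVP and B3LYP-D3(BJ)/def2-SVP this step's barrier moves by -6.5 kcal/mol: from 29.8 kcal/mol to 23.3 kcal/mol. Over 284 steps of the class, computed alike, that change has a median of -5.6 kcal/mol; its middle eight tenths run from -6.5 kcal/mol to -4.7 kcal/mol: this step lies at the lower edge of that span. For a next step of this class computed alike, add the class's median to its barrier at B3LYP/def2-SVP and allow 0.9 kcal/mol either way for the barrier at B3LYP-D3(BJ)/def2-SVP: among the steps counted the allowance covered eight of ten or more. Left as it stands, this step's 29.8 kcal/mol at B3LYP/def2-SVP lies 6.5 kcal/mol from its barrier at B3LYP-D3(BJ)/def2-SVP; the sum comes to 24.2 kcal/mol with the median, 0.9 kcal/mol away: within the allowance. The 284 steps counted include this step.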